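Look first at what sits on the reacting atoms. The azide `O=S(=O)(c1ccccc1)[N:5]=[N+:9]=[N-:6]` carries a benzenesulfonyl group on N5, with N9 in the middle and N6 at the free end. The alkene `C/[CH:2]=[CH:8]\[N+](=O)[O-]` has a methyl group on C2 and a nitro group on C8. Its counterpart `C/[CH:2]=[CH:8]\CC#N` keeps the methyl group on C2 and has a cyanomethyl group on C8. Now follow the atoms through the nitro member: `O=S(=O)(c1ccccc1)[N:5]=[N+:9]=[N-:6].C/[CH:2]=[CH:8]\[N+](=O)[O-]>>C[C@@H:2]1[N:5](S(=O)(=O)c2ccccc2)[N:9]=[N:6][C@@H:8]1[N+](=O)[O-]`. Two bonds form, N5-C2 and N6-C8, and C2-C8 and N5-N9 drop to single bonds. N5, N9, N6, C8 and C2 then make a ring of five atoms. So the one change sits on C8, an atom that gains a bond. In the nitro member, the nitrogen of the group is bonded to C8 itself. In the cyanomethyl member, a methylene stands between C8 and the cyano group.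

What would you forecast from these drawings alone? The forecaster reasoned that the cyano group would act only inductively behind its methylene. It thought that this alkene would gain little from charge transfer in either direction. The forecaster argued that a conjugated nitro group would strongly polarise the double bond. It reasoned that this polarisation would let one new bond run ahead and would open a charge-transfer channel from the azide. It mistakenly thought that putting N6 on C8 would cost part of that advantage, but this is the matched orientation, which joins the azide's nucleophilic end, N5, to the electrophilic C2. The forecaster concluded that the nitro member would have the lower barrier, and it guessed a definite size for the gap.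

The level is ωB97M-V/def2-TZVP//B3LYP-D3(BJ)/def2-SVP in the gas phase and the energies are given in electronic energy, unless something else is named; a barrier is counted from the separated molecules. On the order of the two members, the blind forecast that the nitro member would have the lower barrier does not hold: the barrier in electronic energy above the separated molecules at ωB97M-V/def2-TZVP//B3LYP-D3(BJ)/def2-SVP in the gas phase for the nitro member, 18.5 kcal/mol, is higher than that for the cyanomethyl member, 17.1 kcal/mol. The blind forecast of 3.0 kcal/mol for the gap by which the nitro member would lie below the other, both barriers taken in electronic energy above the separated molecules at ωB97M-V/def2-TZVP//B3LYP-D3(BJ)/def2-SVP in the gas phase, came out 4.4 kcal/mol too large. Take the step from the nitro group to the cyanomethyl group on C8: the barrier in electronic energy above the separated molecules at ωB97M-V/def2-TZVP//B3LYP-D3(BJ)/def2-SVP in the gas phase of the cyanomethyl member lies 1.4 kcal/mol below that of the nitro member.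

What do the two transition states look like? Bond orders are Wiberg bond orders in the IAO basis, at B3LYP-D3(BJ)/def2-SVP. The transition state is early in both members. The changed group stands on C8. The next bond to ask about is N6-C8. Here the two members are about the same in the N6-C8 distance and the share of its change in bond order that N6-C8 has made, all at the transition state.

Now take N5-C2, the new bond at the methyl end. N5-C2 at the transition state of the nitro member, 2.09 Å, is shorter than that bond at the transition state of the cyanomethyl member, 2.18 Å. The share of its change in bond order that N5-C2 has made at the transition state of the cyanomethyl member, 31%, is smaller than that at the transition state of the nitro member, 39%. Within the nitro member, N5-C2 at the transition state of the nitro member, 2.09 Å, is shorter than N6-C8, 2.13 Å, and at the transition state of the nitro member, N5-C2 and N6-C8 are about equally far along. Within the cyanomethyl member, N6-C8 at the transition state of the cyanomethyl member, 2.12 Å, is shorter than N5-C2, 2.18 Å.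

Where does the step end? The reaction energy in electronic energy between the separate, relaxed molecules of the two sides at ωB97M-V/def2-TZVP//B3LYP-D3(BJ)/def2-SVP in the gas phase for the nitro member, -27.1 kcal/mol, is higher than that for the cyanomethyl member, -31.2 kcal/mol.

Does the barrier go along with the bond lengths at the transition state? In this pair the lower barrier in electronic energy above the separated molecules at ωB97M-V/def2-TZVP//B3LYP-D3(BJ)/def2-SVP in the gas phase goes with the longer N5-C2 distance at the transition state.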